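In `C[Si](C)(C)[C:8](=[CH2:2])[CH2:5][S@:4](C)=[O:1]>>C[Si](C)(C)[C:8]([CH2:2][O:1][S:4]C)=[CH2:5]`, a trimethylsilyl group sits on C8, the middle carbon of the allyl unit, and this carbon carries no hydrogen. Its two neighbours are both methylene carbons: C2, the terminal alkene carbon, joined to C8 by a double bond, and C5, the saturated carbon that links C8 to sulfur. Besides C5, the sulfur atom S4 bears a methyl group and the oxygen O1, and it is drawn with a defined configuration; the reactant is a sulfoxide. O1, S4, C5, C8 and C2 are the reacting atoms, and at the transition state they form a ring of five atoms. On one side of this ring, the new bond C2-O1 forms, joining the oxygen to the terminal methylene carbon. On the other, C5-S4 breaks, detaching the sulfur from the allyl unit. The alkene shifts along that unit: C2-C8 drops to a single bond and C8-C5 rises to a double bond, while S4-O1 drops to a single bond. The product is a sulfenate ester: O1 now bears C2 and S4, each by a single bond, and C5 has become the terminal methylene of the alkene. Of this reaction's class 32 reactions are computed by us and summarised on a card (the numbers of one class's reactions, counted together); each is, as drawn, a [2,3]-sigmatropic rearrangement of an allylic sulfoxide or selenoxide (the Mislow-Evans type); these reactions all start from allyl methyl sulfoxide, an allyl methyl sulfoxide with a group on the middle carbon, an (E) group on the far end carbon or two methyl groups on the far end carbon of the allyl part, or a sulfoxide with an unsubstituted allyl group and a carbon group other than methyl on sulfur; in all they have 6 to 11 non-hydrogen atoms. The setting: electronic energy, ωB97M-V/def2-TZVP//B3LYP-D3(BJ)/def2-SVP, the gas phase; a barrier is measured from the minimum at the reactant end of the path. Half of the card's barriers lie under 25.6 kcal/mol, half over it; the middle eight tenths reach from 23.8 kcal/mol to 28.6 kcal/mol. With each member left out in turn, the median of the others misses its barrier by 1.6 kcal/mol on the mean and comes within two kcal/mol for 75% of them. This reaction's own estimate, made without it, is 25.6 kcal/mol. The calculation on this reaction itself puts the barrier at 24.7 kcal/mol. The range of eight in ten of the card's barriers has this one inside it. The estimate is 0.9 kcal/mol too high; this miss is smaller than the card's mean error, 1.6 kcal/mol. At the saddle point, in eight of ten of the card's reactions C2-O1 measures between 2.02 Å and 2.12 Å; the card's estimate is 2.07 Å, the calculated length 2.07 Å; in eight of ten of the card's reactions C5-S4 measures between 2.42 Å and 2.54 Å; the card's estimate is 2.49 Å, the calculated length 2.45 Å.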